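Which groups sit on or next to the reacting atoms of this step, `C[C:5](=[O:6])[CH:1]=[C:10]=[O:4].FC[C:8]#[CH:3]>>C[c:5]1[o:6][c:8](CF)[cH:3][c:10](=[O:4])[cH:1]1`?

As drawn, from left to right, this step is a [4+2] cycloaddition of an alpha-oxoketene with an alkyne to a 4H-pyran-4-one.

In `C[C:5](=[O:6])[CH:1]=[C:10]=[O:4]` an acetyl group stands on C1, which carries one hydrogen and is joined by a double bond to C10, the ketene carbon that bears O4. C5 is the acetyl carbon: it holds a methyl group and the oxygen O6. In `[CH:3]#[C:8]CF` a triple bond joins C3, which bears a hydrogen, to C8, which bears a fluoromethyl group.

Which bonds are new? Two bonds form: O6-C8, from the acetyl oxygen to the alkyne carbon with the fluoromethyl group, and C10-C3, from the ketene carbon to the alkyne carbon with the hydrogen.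

What becomes of the bonds next to them? O6-C5 drops to a single bond, and C1-C10 drops to a single bond. C5-C1, drawn single in the reactant, gains double-bond character. C8-C3 is a triple bond in the reactant and a double bond in the product.

What ring results? The ring of the product has six members, and O6 is its one oxygen.

Every barrier here is an electronic energy at B3LYP-D3(BJ)/def2-SVP; barriers are heights above the separated molecules; no structure was relaxed in a solvent model: each such model acts on the gas-phase geometries as they are.

The barrier of this step is 12.2 kcal/mol in the gas phase, 16.2 kcal/mol in a conductor-like polarizable continuum model of acetonitrile, a shift of +4.0 kcal/mol with the change of medium.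

Across the 277 steps counted in this class, the median of the shifts is +2.6 kcal/mol, and +1.4 kcal/mol to +3.3 kcal/mol is the span of eight in ten; this step is one of the counted; it lies above that span.

With a further step of the class in view, the estimate of the barrier in the conductor-like model of acetonitrile is the value in the gas phase plus 2.6 kcal/mol, the margin being 1.2 kcal/mol, the span's greatest distance from the median; the margin takes up the spread of the shift: how near a continuum model comes to a real solvent is another matter.

With this step's own numbers the rule reads 12.2 kcal/mol plus 2.6 kcal/mol, or 14.8 kcal/mol, while the conductor-like model of acetonitrile gives 16.2 kcal/mol, so that 1.4 kcal/mol lies between the two, outside the margin; with nothing added the gap would be 4.0 kcal/mol. B3LYP-D3(BJ)/def2-SVP puts this step's gas-phase barrier too low: on the same geometries ωB97M-V/def2-TZVP gives 20.6 kcal/mol.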